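`C[CH2:7][OH:4].FC(F)[C:1](C1CCC1)=[O:9]`

Start with what is on the page. C1 is a carbonyl carbon, double-bonded to O9, and it carries a difluoromethyl group and a cyclobutyl ring. On the other partner, C7 carries a methyl group and H7, and it is bonded to O4, which carries H4. As drawn, the step is `C[CH2:7][OH:4].FC(F)[C:1](C1CCC1)=[O:9]>>C[CH:7]=[O:4].FC(F)[C@H:1](C1CCC1)[OH:9]`. H7-C1 and H4-O9 form, while H7-C7 and O4-H4 break. As drawn, from left to right, this step is an uncatalysed transfer of two hydrogens from an alcohol to a carbonyl group.

The forecaster expected the step to be costly with no metal or acid on hand. It reasoned that the two fluorines on the difluoromethyl group would trim that cost by making C1 a better hydride acceptor, and that the one methyl group on C7 would give H7 only weak help in leaving. The forecaster expected O4-H4 to change before H7-C1, since the proton should shift more easily. The forecaster pictured O9 taking up negative charge as the hydride came in and then drawing H4 across. The forecaster judged that a roughly thermoneutral step should have its transition state about midway. It expected the two transfers to be coupled closely enough to run in one stage.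

Now the path. Energies are given in electronic energy at B3LYP-D3(BJ)/def2-SVP in the gas phase and a barrier is counted from the complex of the two partners, unless something else is named. The bond orders are of Wiberg's kind, in the IAO basis. The atoms to watch are H7, between C7 and C1, and H4, between O4 and O9. At 2% of the stretch of the path in which the bonds change, the electronic energy at B3LYP-D3(BJ)/def2-SVP in the gas phase is 8.3 kcal/mol above the complex of the two partners, with H7-C1 at 1.95 Å (bond order 0.05), H4-O9 at 1.71 Å (0.09), H7-C7 at 1.11 Å (0.89), O4-H4 at 0.97 Å (0.79).

Where does the transition state lie? The transition state comes at 53% of the stretch of the path in which the bonds change. The blind forecast that the transition state would be central holds: early or late is judged here by the bond orders: on average the four forming and breaking bonds have come 50% of their way at the transition state (early under 40%, late over 60%), which makes it central; the place on the way, in per cent of the stretch, is a second measure. How far along is each bond at that point? At the transition state, H7-C1, H4-O9, H7-C7 and O4-H4 are about equally far along. Where do H7-C1 and O4-H4 reach the middle of their change? H7-C1 reaches half of its change at 53% of the stretch of the path in which the bonds change, and O4-H4 reaches half of its change at 54% of that stretch. The blind forecast that O4-H4 would change before H7-C1 along the path stays open: the calculation does not settle it.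

How high is the top of the path? The calculation puts it at a barrier of 31.7 kcal/mol above the complex of the two partners, in electronic energy at ωB97M-V/def2-TZVP//B3LYP-D3(BJ)/def2-SVP in the gas phase. The path's own figure is a barrier of 26.2 kcal/mol above the complex of the two partners, in electronic energy at B3LYP-D3(BJ)/def2-SVP in the gas phase. The blind forecast of 34.0 kcal/mol for the barrier in electronic energy above the complex of the two partners at B3LYP-D3(BJ)/def2-SVP in the gas phase turned out 7.8 kcal/mol too high.

Over the top, the bonds to look at are H7-C1 and H4-O9. At 74% of the stretch of the path in which the bonds change, the electronic energy at B3LYP-D3(BJ)/def2-SVP in the gas phase is 14.8 kcal/mol above the complex of the two partners, with H7-C1 at 1.12 Å (bond order 0.79), H4-O9 at 0.99 Å (0.71), H7-C7 at 1.64 Å (0.13), O4-H4 at 1.49 Å (0.16). The point at 74% of that stretch is not the path's end: its energy stands 18.9 kcal/mol above the minimum at the product end of the path. The step has a -4.1 kcal/mol reaction energy between the minima at the two ends of the path, in electronic energy at B3LYP-D3(BJ)/def2-SVP in the gas phase. The blind forecast that the path would run in one stage holds: along the path the bonds change in one stage.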